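How high is the barrier for this ring to leave its chair? Begin with the drawing.

`C(=O)(C1(CCCCC1)C)[N:5]1[CH2:4][CH2:6][N:2](S(c2cccc3cnccc32)(=O)=O)[CH2:3][CH2:1]1`

No bond forms or breaks: this is a piperazine ring passing out of its chair. You read the ring as C1-C3-N2-C6-C4-N5, with N2 and N5 facing each other across it. A neural network potential named OrbMol v2 produced both geometries and energies. Now look at what hangs on the nitrogens: N5 carries a carbonyl group, and that carbonyl leads to a cyclohexane ring carbon that also bears a methyl group, while N2 carries a sulfonyl group joined to an isoquinoline. A forecaster saw only this drawing and the motion.

The forecaster began with the two nitrogens, reasoning that neither was a plain amine: N5 held the carbonyl and sat nearly planar through amide conjugation, and N2 held the sulfonyl group and was flatter than an amine nitrogen. Flattened nitrogens, the forecaster thought, cost less torsion around the ring, which put the barrier a little below that of the all-carbon ring. Against this stood the amide's preference for staying planar and the eclipsing forced on C1-C3 or C4-C6 on the way through the transition state. The acyl group pressed on the hydrogens of C1 and C4 in both forms, and the forecaster let that strain largely cancel, perhaps with a slight gain for the twisted form. The sulfonyl group with its isoquinoline was judged free to adapt by rotation, and the twist-boat was thought able to bring the two ends closer for a small dispersion and dipole benefit. The forecast therefore placed the twist-boat a little nearer the chair than in the carbon ring, with a barrier just under the carbon ring's.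

What did the calculation find? A chair lies at the start and a twist-boat at the end. The potential aims to copy ωB97M-V/def2-TZVPD. What happens at the nitrogens along the path? The sum of the three bond angles at N2 is about 350° in the chair, 360° in the transition structure and about 360° in the twist-boat. The angle sum at N5 reads 353° at the saddle, against about 360° in the chair and about 355° in the twist-boat. And the ring as a whole? The total pucker of the ring is 0.57 Å in the chair, 0.58 Å at the saddle and 0.74 Å in the twist-boat. What does the climb cost? Gas-phase electronic energy is meant, measured from the first minimum, unless noted. The ring pays a climb of 3.8 kcal/mol in electronic energy to the saddle point, and the same step carries a barrier of 5.4 kcal/mol in free energy at 298 K, low modes treated after Grimme. One starting conformer stands behind the barrier. The path also holds a return barrier of 2.1 kcal/mol in electronic energy. Counted from the start, the final form is 1.7 kcal/mol higher in electronic energy. In free energy at 298 K the end lies at 2.7 kcal/mol against the start. How did the forecast fare? For the barrier in electronic energy the forecast stood at 9.8 kcal/mol, 6.0 kcal/mol too high. The guess of 4.6 kcal/mol for end minus start in electronic energy was 2.9 kcal/mol too high. Other ways out of this chair, and the other chair, were not computed.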